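`CC(C)(C)[C:5](=O)[C:9]1(C)[CH:4]=[CH:3][CH:2]=[CH:1]1`

C5-C4 has to form and C5-C9 has to break in `CC(C)(C)[C:5](=O)[C:9]1(C)[CH:4]=[CH:3][CH:2]=[CH:1]1>>CC(C)(C)[C:5](=O)[C@@H:4]1[C:9](C)=[CH:1][CH:2]=[CH:3]1`. Reading the drawing: C5 is the carbonyl carbon, with its oxygen and the tert-butyl group, and it starts on C9, the ring carbon that also carries the methyl group. It ends on C4, the ring neighbour of C9, where a hydrogen stays. The ring has five carbons on both sides. The ring double bonds have to shift as well: C9-C1 rises to a double bond, C3-C2 rises to a double bond, C4-C3 drops to a single bond and C2-C1 drops to a single bond.

As drawn, from left to right, this step is a [1,5]-sigmatropic shift of an acyl group around a cyclopentadiene ring.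

What I want from these notes: how high is the climb to the saddle point, and what happens to that number when the kind of energy changes? What happens when the level changes, with the geometries kept? Does a continuum medium move it? And where does the step land relative to its start?

Convention for everything below: what follows is electronic energy at ωB97M-V/def2-TZVP on geometries from B3LYP-D3(BJ)/def2-SVP in the gas phase, with each barrier counted from the reactant at its lowest located minimum, wherever nothing else is named. The bare number for the climb is a barrier of 26.7 kcal/mol at ωB97M-V/def2-TZVP//B3LYP-D3(BJ)/def2-SVP in the gas phase, in electronic energy, above the reactant at its lowest located minimum.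

Now the ladder of energy kinds, one rung at a time. The first rung is a barrier of 25.8 kcal/mol at ωB97M-V/def2-TZVP//B3LYP-D3(BJ)/def2-SVP in the gas phase, in electronic energy with zero-point energy, above the reactant at its lowest located minimum. The next is a barrier of 25.6 kcal/mol at ωB97M-V/def2-TZVP//B3LYP-D3(BJ)/def2-SVP in the gas phase, in enthalpy, above the reactant at its lowest located minimum. The free energy of activation is the Gibbs energy of the saddle point minus that of the reactant, at a stated temperature and standard state. For that rung the calculation has a barrier of 25.6 kcal/mol at ωB97M-V/def2-TZVP//B3LYP-D3(BJ)/def2-SVP in the gas phase, in free energy (harmonic, 1 atm), above the reactant at its lowest located minimum. Replacing the treatment of the vibrations brings a barrier of 25.8 kcal/mol at ωB97M-V/def2-TZVP//B3LYP-D3(BJ)/def2-SVP in the gas phase, in free energy (low modes after Grimme, 1 atm), above the reactant at its lowest located minimum. Switching the standard state brings a barrier of 25.6 kcal/mol at ωB97M-V/def2-TZVP//B3LYP-D3(BJ)/def2-SVP in the gas phase, in free energy (harmonic, 1 M), above the reactant at its lowest located minimum for the harmonic case and a barrier of 25.8 kcal/mol at ωB97M-V/def2-TZVP//B3LYP-D3(BJ)/def2-SVP in the gas phase, in free energy (low modes after Grimme, 1 M), above the reactant at its lowest located minimum for the other. The same comparison exists at the level of the geometries, where going from electronic energy to free energy (harmonic, 1 M) at B3LYP-D3(BJ)/def2-SVP in the gas phase lowers the barrier, counted from the reactant at its lowest located minimum, by 1.1 kcal/mol.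

Next I hold the geometries fixed and change the single-point method. With the saddle point and the minima on both sides kept as optimised at B3LYP-D3(BJ)/def2-SVP, the barrier in electronic energy above the reactant at its lowest located minimum in the gas phase comes to 23.5 kcal/mol at B3LYP-D3(BJ)/def2-SVP, 24.9 kcal/mol at M06-2X/6-311+G(d,p), 26.0 kcal/mol at ωB97X-D/def2-TZVP and 26.7 kcal/mol at ωB97M-V/def2-TZVP. Taking the geometry's own level as the reference, from B3LYP-D3(BJ)/def2-SVP to M06-2X/6-311+G(d,p)//B3LYP-D3(BJ)/def2-SVP the barrier, counted from the reactant at its lowest located minimum, rises by 1.4 kcal/mol; both barriers are in electronic energy in the gas phase. With the same reference, from B3LYP-D3(BJ)/def2-SVP to ωB97X-D/def2-TZVP//B3LYP-D3(BJ)/def2-SVP the barrier, counted from the reactant at its lowest located minimum, rises by 2.5 kcal/mol; both barriers are in electronic energy in the gas phase.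

Four continuum treatments come last, each on the geometry's own level. In the first, at B3LYP-D3(BJ)/def2-SVP, in electronic energy, a conductor-like polarizable continuum model of acetonitrile in place of the gas phase moves the barrier, counted from the reactant at its lowest located minimum, by 0.8 kcal/mol: the two values count as about the same. In the second, at B3LYP-D3(BJ)/def2-SVP, in electronic energy, the SMD (solvation model based on density) continuum model of acetonitrile in place of the gas phase moves the barrier, counted from the reactant at its lowest located minimum, by 0.7 kcal/mol: the two values count as about the same. In the third, at B3LYP-D3(BJ)/def2-SVP, in electronic energy, a conductor-like polarizable continuum model of toluene in place of the gas phase moves the barrier, counted from the reactant at its lowest located minimum, by 0.4 kcal/mol: the two values count as about the same. In the fourth, at B3LYP-D3(BJ)/def2-SVP, in electronic energy, the SMD (solvation model based on density) continuum model of toluene in place of the gas phase moves the barrier, counted from the reactant at its lowest located minimum, by 0.3 kcal/mol: the two values count as about the same.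

Last question: where the step lands. The step shows a reaction energy of -4.9 kcal/mol at B3LYP-D3(BJ)/def2-SVP in the gas phase, in electronic energy, between the minima at the two ends of the path. It closes with a reaction energy of -4.2 kcal/mol at ωB97M-V/def2-TZVP//B3LYP-D3(BJ)/def2-SVP in the gas phase, in electronic energy, between the minima at the two ends of the path.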